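Which bonds have to be made and broken in `CO[C:7]1=[N:2][C@@H:5](C[Si](C)(C)C)[CH2:9]1>>CO[C:7](/[N:2]=[CH:5]/C[Si](C)(C)C)=[CH2:9]`, and how high is its barrier?

As drawn, from left to right, this step is a four-electron ring opening of a 1-azetine.

The bond that has to break is C9-C5, a single bond of the ring. Nothing new has to be joined: no pair of atoms that stands unbonded in the reactant becomes bonded in the product. The bonds to be made come from links that are already there: C9-C7 rises to a double bond, N2-C5 rises to a double bond, and C7-N2 drops to a single bond.

Now look at what sits on each of these atoms in the reactant, a four-membered ring of C7, N2, C5 and C9 with one double bond, the one between C7 and N2. C7 carries a methoxy group outside the ring and has no hydrogen. N2 has C7 and C5 as its two neighbours and also has no hydrogen. C5 is a stereocentre: it bears one hydrogen and a trimethylsilylmethyl group, a methylene that links C5 to a silicon with three methyl groups. C9 is the ring methylene between C5 and C7, with two hydrogens. Every bond inside the methoxy group and inside the trimethylsilylmethyl group stays as drawn.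

In the product the ring is gone. It is an open chain with two double bonds linked through N2: C9 is now a terminal methylene, and C5 is no longer a stereocentre.

Counted from the reactant at its lowest located minimum: electronic energies, gas phase, geometries from B3LYP-D3(BJ)/def2-SVP throughout. 0.0 kcal/mol: by so much this step's barrier moves from B3LYP/def2-SVP, 30.9 kcal/mol, to B3LYP-D3(BJ)/def2-SVP, 30.9 kcal/mol. Over 328 steps of the class, computed alike, that change has a median of -0.3 kcal/mol; its middle eight tenths run from -1.3 kcal/mol to +0.3 kcal/mol: this step lies inside that span. Between B3LYP/def2-SVP and B3LYP-D3(BJ)/def2-SVP the class's median move is small, -0.3 kcal/mol: on a next step of this class computed alike it is the allowance that counts: 1.0 kcal/mol around the barrier at B3LYP/def2-SVP with the median added, as in eight of ten or more of these steps. This step's own sum, 30.6 kcal/mol, misses its barrier at B3LYP-D3(BJ)/def2-SVP by 0.3 kcal/mol: within the allowance.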